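`C/C=C/[S:4]C.C[C:1](=[O:7])[O:6][OH:8]>>C/C=C/[S@:4](C)=[O:8].C[C:1]([OH:7])=[O:6]` On the way to the transition state, is it the peroxide oxygen bonded to the acyl carbon whose charge turns more negative than that of any other reacting atom? A propenyl methyl sulfide meets a peroxy acid; the products are a sulfoxide and a carboxylic acid. S4-O8 and H8-O7 form, O8-H8 and O8-O6 break. As to the two molecules, partner A is `C/C=C/[S:4]C`, which bears S4, and partner B is `C[C:1](=[O:7])[O:6][OH:8]`, which bears C1, H8, O6, O7 and O8. In the calculation, at either end of the path the molecules lie side by side in one complex.

Atom by atom, the IAO charge, at B3LYP-D3(BJ)/def2-SVP, in e at the reactant end of the path, then at the transition state, then at the product end: S4 0.18, 0.52, 1.06; O8 -0.33, -0.48, -0.84; H8 0.35, 0.34, 0.34; O6 -0.16, -0.36, -0.52; C1 0.52, 0.52, 0.53; O7 -0.45, -0.52, -0.48. O6 is the peroxide oxygen that joins the acyl carbon C1 to the hydroxyl oxygen O8, and on the way to the transition state O6 has become more negative by 0.20 e: the largest such shift among the named atoms. S4 is the sulfur between the methyl group and the propenyl group, and the largest shift toward positive charge among the named atoms on the way to the transition state is S4's: 0.34 e. For the whole sulfide, methyl and propenyl groups included, partner A as a whole bears a net charge of +0.48 e at the transition state: it has given up that much negative charge to the other partner.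

Again reactant end, transition state, product end of the path: the Wiberg orders (IAO basis, at B3LYP-D3(BJ)/def2-SVP) of the bonds that change: S4-O8 0.01, 0.46, 1.10; H8-O7 0.05, 0.15, 0.66; O8-H8 0.78, 0.71, 0.19; O8-O6 0.97, 0.46, 0.00; O6-C1 1.09, 1.34, 1.68; C1-O7 1.76, 1.57, 1.21. O8-O6 is the peroxide bond and O8-H8 the hydroxyl bond at its outer end; of the bonds that form or break, O8-O6, which breaks, has come furthest at the transition state, 53% of its change in bond order, and O8-H8, which breaks, least, 11%. The Wiberg orders of an atom's own changing bonds, summed at the reactant end of the path, then at the transition state, then at the product end: O6 (O8-O6 and O6-C1): 2.06, 1.80, 1.68, with a value at the transition state that is neither its lowest nor its highest by as much as 0.10. For the passage of O8 to sulfur the calculation gives a 17.2 kcal/mol barrier in electronic energy above the separated molecules at ωB97M-V/def2-TZVP//B3LYP-D3(BJ)/def2-SVP in the gas phase.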